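Let us start with the bonds, and you can follow them on the labelled reaction `C[c:9]1[cH:6][n:1][c:5](N)[n:7]1N>>C[C:9]1=[CH:6][N:1]1/[C:5](N)=[N:7]/N`. One bond has to be made: C9-N1 forms. One has to go: N7-C9 breaks. What does that do to the skeleton? In the reactant `C[c:9]1[cH:6][n:1][c:5](N)[n:7]1N` the atoms N1, C5, N7, C9 and C6 make up a five-membered ring, with a methyl group on C9, an amino group on C5 and a second amino group on N7. Once N7 has let go of C9 and N1 has taken hold of it, C9, C6 and N1 are joined in a three-membered ring, and C5 hangs outside it on N1. You can read this off the product `C[C:9]1=[CH:6][N:1]1/[C:5](N)=[N:7]/N`. In the drawing of that product N7-C5 rises to a double bond, and N7 still carries its amino group.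

Which atoms take part at the saddle point itself? N1, C5, N7 and C9, so the reacting atoms form a ring of four atoms there.

Now you need an energy, and for that a convention: unless something else is named, an energy here is an electronic energy at B3LYP-D3(BJ)/def2-SVP in the gas phase, and a barrier is counted from the minimum at the reactant end of the path. This is also the level at which the saddle point and the minima on both sides were optimised; every other level that follows is a single point on those geometries.

How high is the climb from the reactant? The calculation gives a barrier of 98.8 kcal/mol in electronic energy above the minimum at the reactant end of the path at B3LYP-D3(BJ)/def2-SVP in the gas phase. And where does the path end? It gives an 81.9 kcal/mol reaction energy in electronic energy between the minima at the two ends of the path at B3LYP-D3(BJ)/def2-SVP in the gas phase.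

Here is the question for today: how much do these numbers move when the level changes? Take the closest relative by name as your starting point. For the reaction energy the calculation gives an 81.1 kcal/mol reaction energy in electronic energy between the minima at the two ends of the path at B3LYP/def2-SVP//B3LYP-D3(BJ)/def2-SVP in the gas phase. As for the barrier, in electronic energy in the gas phase, the change from B3LYP-D3(BJ)/def2-SVP to B3LYP/def2-SVP//B3LYP-D3(BJ)/def2-SVP moves the barrier, counted from the minimum at the reactant end of the path, by 0.5 kcal/mol, which counts as about the same.

Next comes a level with another name throughout. For the two ends of the path it gives a 75.5 kcal/mol reaction energy in electronic energy between the minima at the two ends of the path at M06-2X/def2-TZVP//B3LYP-D3(BJ)/def2-SVP in the gas phase. What of the barrier? In electronic energy in the gas phase, the change from B3LYP-D3(BJ)/def2-SVP to M06-2X/def2-TZVP//B3LYP-D3(BJ)/def2-SVP raises the barrier, counted from the minimum at the reactant end of the path, by 2.5 kcal/mol.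

One level remains. For the ends of the path the calculation gives a 77.0 kcal/mol reaction energy in electronic energy between the minima at the two ends of the path at ωB97M-V/def2-TZVP//B3LYP-D3(BJ)/def2-SVP in the gas phase. For the barrier, in electronic energy in the gas phase, the change from B3LYP-D3(BJ)/def2-SVP to ωB97M-V/def2-TZVP//B3LYP-D3(BJ)/def2-SVP raises the barrier, counted from the minimum at the reactant end of the path, by 1.3 kcal/mol.

Do you want all four barriers side by side for your notes? According to the calculation, on the geometries optimised at B3LYP-D3(BJ)/def2-SVP, the saddle point's and those of the minima on both sides, the barrier in electronic energy above the minimum at the reactant end of the path in the gas phase comes to 98.8 kcal/mol at B3LYP-D3(BJ)/def2-SVP, 98.3 kcal/mol at B3LYP/def2-SVP, 101.2 kcal/mol at M06-2X/def2-TZVP and 100.0 kcal/mol at ωB97M-V/def2-TZVP.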